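`CO[C:9]1=[C:3](Cl)[CH2:6][S:8](=O)(=O)[CH2:1]1>>CO[C:9]([C:3](Cl)=[CH2:6])=[CH2:1].O=[S:8]=O`

`CO[C:9]1=[C:3]([Si](C)(C)C)[CH2:6][S:8](=O)(=O)[CH2:1]1>>CO[C:9]([C:3]([Si](C)(C)C)=[CH2:6])=[CH2:1].O=[S:8]=O`

The pair shown is made of two reactions of a single class: from left to right as drawn, a cheletropic loss of sulfur dioxide from a 3-sulfolene to a diene each time.

One group separates the two structures: the chloro member carries a chloro group on C3, where the trimethylsilyl member carries a trimethylsilyl group. The left-hand side of each reaction is a single molecule, a five-membered ring with one sulfur atom and one carbon-carbon double bond. The right-hand side is two molecules, an open-chain diene and sulfur dioxide. S8 and its two oxygen atoms make up the sulfur dioxide; the four ring carbons and their groups make up the diene. In both members, two bonds break: C6-S8 and C1-S8 are gone from the right-hand side, and S8 has no bond to carbon there. C6-C3 rises to a double bond, and so does C9-C1. C3-C9, the double bond of the ring, drops to a single bond. On the left-hand side, the changed group stands on C3, a carbon of the ring double bond and a neighbour of C6. On the right-hand side, it stands on C3 as an inner carbon of the diene, the atom double-bonded to C6.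

Right-hand side less left-hand side, taken between the separate, relaxed molecules of the two sides: that is either member's reaction energy; the reaction energies compared come from the single level B3LYP-D3(BJ)/def2-SVP, for the gas phase; reaction energies are ranked with their signs, the more negative being the lower, and not ranked at 1.0 kcal/mol or less apart; the same structures, optimised at B3LYP-D3(BJ)/def2-SVP, are used for both kinds of energy, and the harmonic frequencies come from that level; free energy is meant at 298.15 K, with each molecule as an ideal gas at 1 atm; two product molecules have more free motion than the one reactant had, and only the free energy counts that gain of entropy.

The chloro member's reaction energy in electronic energy amounts to 2.8 kcal/mol, the trimethylsilyl member's to 8.3 kcal/mol: the chloro member is lower in reaction energy by 5.5 kcal/mol.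

The reaction energies in free energy are -13.3 kcal/mol (the chloro member) and -7.4 kcal/mol (the trimethylsilyl member): the chloro member is lower in reaction energy by 5.9 kcal/mol.

On paper, the trimethylsilyl member's reaction forwards and the chloro member's backwards add up to an exchange, whose energy is the trimethylsilyl member's reaction energy less the chloro member's.

From electronic energy to free energy, -16.1 kcal/mol is the shift of the chloro member's reaction energy and -15.7 kcal/mol that of the trimethylsilyl member's; that takes the difference from +5.5 kcal/mol to +5.9 kcal/mol: a change of 0.4 kcal/mol.

For this class the count runs over 365 pairs, which draw on 285 reactions: one reaction energy shifts by 16.4 kcal/mol and a pair's difference by 0.4 kcal/mol (median sizes); in eight pairs out of ten the difference changes by 0.8 kcal/mol at most; of 269 pairs with a lower member in electronic energy, that member is still the lower in free energy in 248, the other one in none, and the call is too close in 21; this pair is part of that count.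

On a further pair from this class, the difference in electronic energy is kept as the estimate in free energy, with 0.8 kcal/mol either way covering eight cases out of ten; in 248 of the 269 ranked pairs the lower member stays the same; the 0.4 kcal/mol of a difference compares with 16.4 kcal/mol for a reaction energy on its own: at least double; the accuracy of the harmonic treatment is not what these counts test.

In this pair the difference changes by 0.4 kcal/mol, within the rule's 0.8 kcal/mol; the chloro member stays the lower member, in electronic energy and in free energy.

How often such an estimate holds was counted on some computed cases of the class; for further cases it may hold less often.

The def2-SVP basis is too small for the bonds of oxidised sulfur. On the same geometries the more reliable ωB97M-V/def2-TZVP gives electronic reaction energies of +12.2 kcal/mol for the chloro member and +17.2 kcal/mol for the trimethylsilyl member.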